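Look at the ring of six reacting atoms at the transition state of `c1cncc([C:6]#[C:7][CH2:4][O:3][CH:5]=[CH2:9])c1>>c1cncc([C:6]([CH2:9][CH:5]=[O:3])=[C:7]=[CH2:4])c1`: going round it you meet C9, C5, O3, C4, C7 and C6, and the link that closes the ring runs from C6 back to C9. What do you have in the reactant? You have an ether with two different arms on O3. One arm is a vinyl group: C5 is the carbon bonded to O3, and C9 is its terminal methylene carbon. The other arm starts with the methylene carbon C4, which is bonded to C7, one end of a carbon-carbon triple bond. The other end of that triple bond, C6, carries the pyridine ring.

Which bonds have to change to reach the product? C9-C6 forms, and it joins the end of the vinyl group to the alkyne carbon that holds the pyridine ring. O3-C4 breaks, so the oxygen parts from the methylene carbon. Now walk round the remaining bonds. C5-O3 rises to a double bond, and C5 becomes an aldehyde carbon. C9-C5 drops to a single bond. C4-C7 rises to a double bond. C7-C6 drops to a double bond, which leaves C7 as the middle carbon of an allene with C4 and C6 at its ends. What do you hold at the end? C6 carries the pyridine ring, the allene link to C7, and the methylene carbon C9, which leads on to the aldehyde. One bond forms, one breaks, and the other four change order, all in the same step. What does it cost to bring these atoms into the ring of the transition state?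

No structure was relaxed in a solvent: each number there rests on single points at the gas-phase geometries and is set against the gas phase; energies are electronic, at B3LYP-D3(BJ)/def2-SVP, the barrier counted from the minimum at the reactant end of the path; 0.5 kcal/mol or less counts as about the same. The calculation gives a barrier of 28.1 kcal/mol in the gas phase. In the conductor-like model acetonitrile raises the barrier by 0.2 kcal/mol and toluene raises it by 0.2 kcal/mol: both count as about the same as in the gas phase. In SMD acetonitrile raises the barrier by 0.6 kcal/mol and toluene raises it by 0.3 kcal/mol: the second counts as about the same as in the gas phase. The conductor-like model and SMD lie within 0.5 kcal/mol of each other in the barrier, for each solvent. By charge is meant the IAO charge. The labelled atoms are the vinyl carbons C9 and C5, the ether oxygen O3, the methylene carbon C4 and the alkyne carbons C7 and C6, and at them C9-C6 forms, O3-C4 breaks, C5-O3 and C4-C7 rise to double bonds, C9-C5 drops to a single bond and C7-C6 drops to a double bond. At the transition state the labelled atoms bear 0.17 e more charge, signs aside, than at the reactant end of the path. Of every 100 steps computed alike whose labelled atoms bear over 0.10 e more charge, signs aside, at the transition state, acetonitrile in the conductor-like model lowers the barrier in 64, leaves it about the same in 21 and raises it in 15: this step is one of the 21 with about the same barrier; in SMD acetonitrile raises this step's barrier.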